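Student: How far apart do the two calculations put the barrier of this step, `O=C1CC[N+:8](=[CH2:4])[N-:9]1.C/[CH:5]=[CH:3]\OC(F)(F)F>>C[C@H:5]1[CH2:4][N:8]2CCC(=O)[N:9]2[C@H:3]1OC(F)(F)F`, where does it stand in its class, and what do I allow for on the next step of that class?

Tutor: Two bonds have to be made, C4-C5 and N9-C3; C4-N8 drops to a single bond, and so does C5-C3. The step drawn here, read from left to right, is a 1,3-dipolar cycloaddition of an azomethine imine to an alkene. The azomethine imine is `[CH2:4]=[N+:8]1CCC(=O)[N-:9]1`, a five-membered ring of a carbonyl carbon, two methylene carbons and the adjacent nitrogens N8 and N9. N9 is bonded to the carbonyl carbon and carries the formal negative charge. N8 carries the formal positive charge and, outside the ring, a double bond to the methylene carbon C4. The alkene is `C/[CH:5]=[CH:3]\OC(F)(F)F`: C5 bears a methyl group and one hydrogen, C3 bears a trifluoromethoxy group and one hydrogen, and these two groups stand cis across C5-C3 as drawn. In `C[C@H:5]1[CH2:4][N:8]2CCC(=O)[N:9]2[C@H:3]1OC(F)(F)F` a second five-membered ring is new, made of N8, C4, C5, C3 and N9, and it shares the bond between the two nitrogens with the ring that was already there. Both formal charges are gone. C4 is now a ring methylene, C5 bears its methyl group and C3 its trifluoromethoxy group, and C3 and C5 are stereocentres with the configurations drawn. Barriers from the separated molecules, in electronic energy, in the gas phase, on geometries optimised at B3LYP-D3(BJ)/def2-SVP. This step's barrier is 6.3 kcal/mol at B3LYP-D3(BJ)/def2-SVP and 12.0 kcal/mol at ωB97M-V/def2-TZVP: it moves by +5.7 kcal/mol. That move has a median of +5.8 kcal/mol in its class (339 steps computed alike) and runs from +4.4 kcal/mol to +7.4 kcal/mol in eight of ten: this step lies inside that span. The class's median added to the barrier at B3LYP-D3(BJ)/def2-SVP estimates the barrier at ωB97M-V/def2-TZVP for a next step computed alike, 1.6 kcal/mol being the allowance: eight of ten or more of the steps counted came within the allowance. This step's own barriers, 6.3 kcal/mol at B3LYP-D3(BJ)/def2-SVP and 12.0 kcal/mol at ωB97M-V/def2-TZVP, differ by 5.7 kcal/mol; with the median added the sum reads 12.1 kcal/mol and misses by 0.1 kcal/mol: within the allowance. The 339 steps counted include this step.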